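What sits on the reacting atoms, as drawn: `C/[N:6]=[C:9](\C1CC1)[O:2][C:4](C)=O>>C[N:6]([C:9](C1CC1)=[O:2])[C:4](C)=O`.

As drawn, from left to right, this step is a Mumm rearrangement.

In the reactant, N6 carries a methyl group and a double bond to C9. C9 also carries a cyclopropyl group and a single bond to O2. O2 links C9 to C4, the carbon of an acetyl group, and C4 has its own methyl group and its own doubly bonded oxygen. Worth noting for later: N6 and C4 start with no bond between them, and the connection runs N6, C9, O2, C4, an open chain of four atoms. The product is an imide: N6 carries the methyl group and two acyl groups, the acetyl group through C4 and the cyclopropanecarbonyl group through C9. Getting there, C4 passes from O2 to N6: N6-C4 forms and O2-C4 breaks. On the other side of the chain, C9-O2 rises to a double bond and C9-N6 drops to a single bond.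

The barriers told here are electronic energies, all at B3LYP-D3(BJ)/def2-SVP; the structures are the gas-phase ones throughout, and a solvent model is laid on them in single-point calculations; a barrier is counted from the reactant at its lowest located minimum. In a conductor-like polarizable continuum model of acetonitrile this step's barrier is 16.2 kcal/mol; in the SMD (solvation model based on density) continuum model of acetonitrile it is 15.8 kcal/mol: a change of -0.4 kcal/mol. Across the 155 steps counted in this class, this change of model moves the barrier by -0.5 kcal/mol in the median; -0.8 kcal/mol to -0.3 kcal/mol covers eight of ten steps; this step is one of the counted; it lies within that span. Turning to a further step of this class, to get the barrier in the SMD model of acetonitrile, take 0.5 kcal/mol off the one in the conductor-like model of acetonitrile, plus or minus 0.3 kcal/mol, the farthest that the span runs from its median; what the margin covers is the shift's spread among the counted steps, not a model's error; at 0.3 kcal/mol the margin is over half of the median's 0.5 kcal/mol: the rule says which way the barrier shifts rather than how far. For the step at hand, 16.2 kcal/mol less 0.5 kcal/mol gives 15.7 kcal/mol; the barrier computed in the SMD model of acetonitrile is 15.8 kcal/mol, so that 0.1 kcal/mol lies between the two, inside the margin; the barrier in the conductor-like model of acetonitrile, left as it is, lies 0.4 kcal/mol from the value computed in the SMD model of acetonitrile.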